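The question is how high the barrier of this step is, and on which choices that number depends.

The step is `CS(=O)(=O)[N:2]=[N+:4]=[N-:9].C/[CH:5]=[CH:6]\CO>>CS(=O)(=O)[N:2]1[N:4]=[N:9][C@H:6](CO)[C@@H:5]1C`. In the azide, N2 carries the methanesulfonyl group and N9 is the terminal nitrogen. In the alkene, C5 carries a methyl group and C6 a hydroxymethyl group. N2-C5 and N9-C6 are the two bonds that form, and they close a ring of five atoms. C5-C6 drops to a single bond, and so does N2-N4. In the product, N2 still carries the sulfonyl group, and N4 and N9 are joined by a double bond. The step drawn here, read from left to right, is a 1,3-dipolar cycloaddition of an azide to an alkene.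

Two things remain open. Which kind of energy is meant when one speaks of the barrier? And where does the count start: at the separated molecules, or at the complex that they form?

For the answer, energies are given in electronic energy at ωB97M-V/def2-TZVP//B3LYP-D3(BJ)/def2-SVP in the gas phase and a barrier is counted from the separated molecules, unless something else is named. On that footing, the step has a barrier of 16.0 kcal/mol at ωB97M-V/def2-TZVP//B3LYP-D3(BJ)/def2-SVP in the gas phase, in electronic energy, above the separated molecules.

Zero-point energy is the vibrational energy that a molecule retains even at absolute zero. With that term, the saddle point stands at a barrier of 17.2 kcal/mol at ωB97M-V/def2-TZVP//B3LYP-D3(BJ)/def2-SVP in the gas phase, in electronic energy with zero-point energy, above the separated molecules. Enthalpy is the next kind, and the calculation places the step at a barrier of 16.5 kcal/mol at ωB97M-V/def2-TZVP//B3LYP-D3(BJ)/def2-SVP in the gas phase, in enthalpy, above the separated molecules. Free energy comes after it, with a barrier of 30.8 kcal/mol at ωB97M-V/def2-TZVP//B3LYP-D3(BJ)/def2-SVP in the gas phase, in free energy (harmonic, 1 atm), above the separated molecules. Treating the low modes after Grimme leaves the step with a barrier of 31.0 kcal/mol at ωB97M-V/def2-TZVP//B3LYP-D3(BJ)/def2-SVP in the gas phase, in free energy (low modes after Grimme, 1 atm), above the separated molecules. Then the standard state changes, and the harmonic treatment shows a barrier of 28.9 kcal/mol at ωB97M-V/def2-TZVP//B3LYP-D3(BJ)/def2-SVP in the gas phase, in free energy (harmonic, 1 M), above the separated molecules. With both the low modes and that standard state, the step carries a barrier of 29.1 kcal/mol at ωB97M-V/def2-TZVP//B3LYP-D3(BJ)/def2-SVP in the gas phase, in free energy (low modes after Grimme, 1 M), above the separated molecules.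

All of these count from the separated molecules. The two partners also form a complex, and that minimum is a starting point of its own. Counted from there, the step has a barrier of 22.3 kcal/mol at ωB97M-V/def2-TZVP//B3LYP-D3(BJ)/def2-SVP in the gas phase, in electronic energy, above the complex of the two partners. The same zero, in free energy, yields a barrier of 24.3 kcal/mol at ωB97M-V/def2-TZVP//B3LYP-D3(BJ)/def2-SVP in the gas phase, in free energy (low modes after Grimme, 1 M), above the complex of the two partners.

How far apart do the two zeros lie? Counted from the complex of the two partners the barrier in electronic energy at B3LYP-D3(BJ)/def2-SVP in the gas phase is 9.6 kcal/mol higher than counted from the separated molecules. Keep basis-set superposition in mind: with a double-zeta basis, partners that sit close use each other's basis functions, so the complex and the saddle point both come out a few kcal/mol too low relative to the separated molecules.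

Where does the step lead? The calculation reaches a -28.2 kcal/mol reaction energy at ωB97M-V/def2-TZVP//B3LYP-D3(BJ)/def2-SVP in the gas phase, in electronic energy, between the minima at the two ends of the path. The geometry level gives a -22.8 kcal/mol reaction energy at B3LYP-D3(BJ)/def2-SVP in the gas phase, in electronic energy, between the minima at the two ends of the path.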